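Which bonds change between which atoms when this nitrone and this alkyne react, how high is the barrier of the step, and what margin belongs on a further reaction of its class? The groups at the reacting atoms can be read off the reaction as drawn: `C/[N+:6]([O-:7])=[CH:9]/c1ccccc1Cl.FC(F)(F)[C:8]#[CH:5]>>C[N:6]1[O:7][CH:5]=[C:8](C(F)(F)F)[C@H:9]1c1ccccc1Cl`. As drawn, from left to right, this step is a 1,3-dipolar cycloaddition of a nitrone to an alkyne.

In the nitrone, N6 carries a methyl group, the oxygen O7 and a double bond to C9. N6 bears a formal positive charge and O7 a formal negative charge. C9 carries one hydrogen and a phenyl ring, and the chlorine atom of that ring stands on the ring carbon next to the point of attachment. In the alkyne, C8 and C5 are joined by a triple bond. C8 carries the trifluoromethyl group, and C5, the terminal carbon, carries one hydrogen.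

The nitrone brings the chain of three atoms O7, N6 and C9 to the reaction, and the alkyne brings the pair C8 and C5. Each end of the chain bonds to one end of the pair. Two bonds form: C9-C8 joins the carbon that bears the chlorophenyl ring to the carbon that bears the trifluoromethyl group, and O7-C5 joins the oxygen to the terminal carbon of the alkyne. C9-N6 drops to a single bond. C8-C5 is a triple bond in the alkyne and a double bond in the product. At the saddle point the reacting atoms form a ring of five atoms.

New in the product is a ring of five atoms, which holds N6 and O7 side by side and the double bond C8-C5. N6 and O7 bear no formal charge there, and C9 is a stereocentre.

In this class two molecules meet at the saddle point; level, geometries and harmonic frequencies: B3LYP-D3(BJ)/def2-SVP; ideal gases, 298.15 K, 1 atm each; barriers count from the separated molecules. The Gibbs free energy of activation is the electronic barrier plus the changes in zero-point energy and thermal enthalpy, plus the entropy term, which is minus the temperature times the change in entropy. This reaction's barrier: 4.8 kcal/mol in electronic energy, 18.2 kcal/mol in free energy; the correction is +13.4 kcal/mol. By itself the entropy term is +12.9 kcal/mol: two molecules that moved freely are one unit at the saddle point, and that motion is now vibration. 201 reactions of the class are counted: their median correction is +13.1 kcal/mol, and four of five run from +12.0 kcal/mol to +14.2 kcal/mol; here it lies inside that range. Among these reactions a correction of +13.1 kcal/mol brought the electronic barrier to the one in free energy, within a margin of 1.1 kcal/mol, in at least four cases in five. Here: 17.9 kcal/mol by the sum, 18.2 kcal/mol by the calculation: 0.3 kcal/mol apart, inside the margin.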